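Student: What would somebody who sees only the two drawn molecules say about this ring closure, and how high does the barrier come out?

Let us begin with the forecaster's first thought on seeing the structures. The forecaster pictured one molecule with a carbon end and an oxygen end adding across the vinyl group of the ketone in one go, with no stop on the way. The forecaster reasoned that the acyl group pulls electron density out of the double bond, so that the terminal carbon of the vinyl group should carry the larger share of the empty frontier orbital. It reasoned, mistakenly, that the carbon end of the other molecule should carry the larger share of the filled frontier orbital, though in a nitrile oxide like this one the oxygen end does. The carbon-carbon contact was therefore expected to be the shorter of the two at the saddle point. The oxygen-carbon contact was expected to stay longer, and the forecaster thought that the carbon bearing the ketone would be the less accessible place. On the energy, the forecaster argued that the conjugated s-cis enone should have its empty orbital pulled down, and that this would help the leading orbital interaction. The forecaster judged the partner with the oxygen end to be a reactive species, and it reasoned that the climb from the separated molecules should come out accordingly. With both new contacts still long and the linear molecule only slightly bent, the forecaster concluded that the saddle point would lie early.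

Now to what can be read off the drawing, and then to the calculation. The whole change is `[CH:2]#[N+:1][O-:6].CC(C)C(=O)[CH:4]=[CH2:7]>>CC(C)C(=O)[C@H:4]1[O:6][N:1]=[CH:2][CH2:7]1`. To name the two molecules, partner A is `[CH:2]#[N+:1][O-:6]`, which bears N1, C2 and O6, and partner B is `[CH2:7]=[CH:4]C(=O)C(C)C`, which bears C4 and C7. Two bonds form, C2-C7 and O6-C4. The product `CC(C)C(=O)[C@@H:4]1[CH2:7][CH:2]=[N:1][O:6]1` holds a ring of five atoms, made of C4, O6, N1, C2 and C7, and the isopropyl ketone hangs on C4. At the saddle point the reacting atoms likewise form a ring of five atoms, and the enone is s-cis.

The geometry comes next, one contact at a time. For the carbon-carbon contact the optimised structure has C2-C7 measuring 2.16 Å at the transition state. On that distance, the forecast of 2.15 Å for C2-C7 came out 0.01 Å too short, which counts as a hit. For scale, the finished ring shows C2-C7 measuring 1.50 Å at the product end of the path. Turning to the oxygen end, the same structure has O6-C4 measuring 2.47 Å at the transition state. The forecast of 2.40 Å for O6-C4 came out 0.07 Å too short, which counts as a hit. In the finished ring one finds O6-C4 measuring 1.45 Å at the product end of the path.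

Lengths are one way to look at a bond in the making, and bond orders are another. A word on definitions: the charges are IAO charges and the bond orders are of Wiberg's kind, in the IAO basis, at B3LYP-D3(BJ)/def2-SVP. By that count, C2-C7 has made 32% of its change in bond order at the transition state, and O6-C4 has made 18% of its change in bond order. Over the pair, the two forming bonds have made 25% of their change in bond order on average. Where the saddle point lies on the path is then the question: the blind forecast that the transition state would be early holds: the transition state is early.

What remains is your second question, the height of the climb. The convention has to be fixed beforehand: energies are given in electronic energy at ωB97M-V/def2-TZVP//B3LYP-D3(BJ)/def2-SVP in the gas phase, unless something else is named, and a barrier is counted from the separated molecules. With the geometry's own method the calculation gives a barrier of 5.0 kcal/mol in electronic energy above the separated molecules at B3LYP-D3(BJ)/def2-SVP in the gas phase. That figure can be split into what it costs to deform each molecule and what the deformed pair gets back. Bending costs an electronic distortion energy of partner A of 14.9 kcal/mol at B3LYP-D3(BJ)/def2-SVP in the gas phase, and the enone pays an electronic distortion energy of partner B of 3.3 kcal/mol at B3LYP-D3(BJ)/def2-SVP in the gas phase. Against these stands an electronic interaction energy of -13.1 kcal/mol between the two distorted partners at the transition state at B3LYP-D3(BJ)/def2-SVP in the gas phase. The whole ring closure comes with a -49.5 kcal/mol reaction energy in electronic energy between the separate, relaxed molecules of the two sides at ωB97M-V/def2-TZVP//B3LYP-D3(BJ)/def2-SVP in the gas phase. With the energy refined on the same geometry, the answer to your question is a barrier of 9.9 kcal/mol in electronic energy above the separated molecules at ωB97M-V/def2-TZVP//B3LYP-D3(BJ)/def2-SVP in the gas phase. As for the height, the blind forecast of 12.5 kcal/mol for the barrier in electronic energy above the separated molecules at ωB97M-V/def2-TZVP//B3LYP-D3(BJ)/def2-SVP in the gas phase came out 2.6 kcal/mol too high.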